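`CC(=O)[N-:6][N+:4](C)=[CH2:2].N#CC[C:1]#[CH:3]>>CC(=O)[N:6]1[N:4](C)[CH2:2][C:1](CC#N)=[CH:3]1`

`CC(=O)[N-:6][N+:4](C)=[CH2:2].Clc1cccc([C:1]#[CH:3])c1>>CC(=O)[N:6]1[N:4](C)[CH2:2][C:1](c2cccc(Cl)c2)=[CH:3]1`

One class holds both reactions shown: taken from left to right as drawn, either one is a 1,3-dipolar cycloaddition of an azomethine imine to an alkyne.

In both members the left-hand side holds the same azomethine imine, a chain of the three atoms N6, N4 and C2. N6 bears an acetyl group and a formal negative charge. N4 bears a methyl group and a formal positive charge, and it is doubly bonded to C2, a methylene carbon. Beside this molecule stands a terminal alkyne, with C1 triply bonded to C3 and a hydrogen on C3. The right-hand side of each reaction is one molecule built on a five-membered ring. Its ring runs from N6 to N4, C2, C1 and C3, and back to N6. Two bonds form, C2-C1 and N6-C3. C2-N4 drops to a single bond, C1-C3 drops to a double bond, and the two formal charges are gone. The one group that is changed stands on C1, an atom whose bonds change, on both sides of each reaction; on the right-hand side C1 is the ring atom between C2 and C3. In the cyanomethyl member this group is a methylene carbon attached to C1 and carrying a cyano group, one carbon away from C1. In the 3-chlorophenyl member a benzene ring is attached directly to C1, and the chlorine stands on that ring two ring bonds away from the carbon attached to C1.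

Which member has the lower, that is the more negative, reaction energy is said only for differences above 1.0 kcal/mol; the four numbers rest on the structures optimised at B3LYP-D3(BJ)/def2-SVP; one definition serves both members: right-hand side less left-hand side, taken between the separate, relaxed molecules of the two sides; neither the kind of energy nor the medium changes: each number is an electronic reaction energy in the gas phase.

Taken at B3LYP-D3(BJ)/def2-SVP, the reaction energy is -67.9 kcal/mol in the cyanomethyl member's case and -66.5 kcal/mol in the 3-chlorophenyl member's: the cyanomethyl member is lower in reaction energy by 1.4 kcal/mol.

At B3LYP-D3(BJ)/def2-TZVP, -59.9 kcal/mol is computed as the reaction energy of the cyanomethyl member, -58.0 kcal/mol as that of the 3-chlorophenyl member; the difference comes to 1.9 kcal/mol, and the lower value belongs to the cyanomethyl member.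

The difference, the 3-chlorophenyl member's reaction energy less the cyanomethyl member's, is itself a reaction energy: that of a formal exchange, the 3-chlorophenyl member's reaction run forwards and the cyanomethyl member's run backwards.

The shifts from B3LYP-D3(BJ)/def2-SVP to B3LYP-D3(BJ)/def2-TZVP are +8.0 kcal/mol (the cyanomethyl member) and +8.5 kcal/mol (the 3-chlorophenyl member): the difference goes from +1.4 kcal/mol to +1.9 kcal/mol, a change of 0.5 kcal/mol.

From 257 reactions of this class 263 pairs were formed and counted: signs aside, the median is 9.1 kcal/mol for a reaction energy's shift and 0.4 kcal/mol for a difference's change, and 0.8 kcal/mol bounds the change in eight pairs out of ten; a lower member can be named at B3LYP-D3(BJ)/def2-SVP in 197 pairs: at B3LYP-D3(BJ)/def2-TZVP the same member is lower in 189, the other in none, and the call is too close in 8; the pairs counted for the class include this pair.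

If a pair is a new one of this class, no correction is applied: the difference at B3LYP-D3(BJ)/def2-SVP is taken over at B3LYP-D3(BJ)/def2-TZVP, and eight times out of ten that misses by 0.8 kcal/mol or less; of the 197 ranked pairs the ranking survives in 189; one reaction energy alone shifts by 9.1 kcal/mol in the median, at least double the 0.4 kcal/mol of a difference; agreement between the two settings is counted; the accuracy of either level is a separate matter.

This pair's own difference changes by 0.5 kcal/mol between the two settings, within the rule's 0.8 kcal/mol; the cyanomethyl member stays the lower member, at B3LYP-D3(BJ)/def2-SVP and at B3LYP-D3(BJ)/def2-TZVP.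

How often such an estimate holds was counted on some computed cases of the class; for further cases it may hold less often.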